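Start with what the forecaster could see, and what it could not. It had the two drawn structures, `C#C/[C:8](C)=[C:3](/C)[O:2][NH2:9]` and `[H]/N=[O+]/[C-](C)[C@@H](C)C#C`, the list of bonds that change, and the question. It had no number at all.

What do you read off the drawings yourself? H9 sits on N9 in the reactant and on C8 in the product. N9-H9 breaks and C8-H9 forms. The atoms N9, O2, C3, C8 and H9 make a ring of five at the transition state. The product is drawn with a positive formal charge on O2 and a negative one on C3, and C8 has become a saturated carbon bearing a methyl group and an ethynyl group.

Now the reasoning toward the guesses. The forecaster reasoned that a product with separated charges and nothing around it to steady them should lie high above the reactant. It reasoned that a hydrogen passed around a ring of five atoms would have to travel through a sharply bent arrangement, and that this should add to the barrier. The forecaster judged C8 to be a poor place for a hydrogen to land, and it thought that the ethynyl group would help only slightly. The forecaster concluded that the barrier should stay high. The forecaster inferred that a transition state on such a climb should look like the product. H9 was expected to be close to C8 already, and its bond to nitrogen was expected to be stretched well past its starting length.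

Where does the hydrogen stand at the saddle point? The calculation gives lengths of 1.35 Å for C8-H9 and 1.44 Å for N9-H9 at the transition state. For the starting and finishing values you can set beside these N9-H9 measuring 1.03 Å at the reactant end of the path and C8-H9 measuring 1.11 Å at the product end of the path.

How far have the two bonds changed? One convention is needed here: by bond order is meant the Wiberg bond order in the IAO basis, by charge the IAO charge, at B3LYP-D3(BJ)/def2-SVP. The calculation gives a C8-H9 bond order of 0.49 at the transition state and an N9-H9 bond order of 0.40. Counted as progress, the two forming and breaking bonds have made 56% of their change in bond order on average. As for the sequence, along the path N9-H9 and C8-H9 change together, and the path runs in one stage.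

How high is the climb? A second convention before the answer: the level is M06-2X/def2-TZVP//B3LYP-D3(BJ)/def2-SVP in the gas phase and the energies are given in electronic energy, unless something else is named; a barrier is counted from the minimum at the reactant end of the path. The calculation gives a barrier of 50.2 kcal/mol in electronic energy above the minimum at the reactant end of the path at M06-2X/def2-TZVP//B3LYP-D3(BJ)/def2-SVP in the gas phase. For the step as a whole it gives a reaction energy of 36.5 kcal/mol in electronic energy between the minima at the two ends of the path at M06-2X/def2-TZVP//B3LYP-D3(BJ)/def2-SVP in the gas phase.

Now go through the guesses one at a time. On the new bond to carbon: the blind forecast of 1.32 Å for C8-H9 at the transition state came out 0.03 Å too short, which counts as a hit. On the bond to nitrogen: the forecast of 1.42 Å for N9-H9 came out 0.02 Å too short, which counts as a hit. On the place of the saddle point along the path: the blind forecast that the transition state would be late does not hold: the transition state is central. On the energy: the blind forecast of 44.0 kcal/mol for the barrier in electronic energy above the minimum at the reactant end of the path at M06-2X/def2-TZVP//B3LYP-D3(BJ)/def2-SVP in the gas phase came out 6.2 kcal/mol too low.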